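Note to self: pin down which number I mean when I say the barrier of this step.

Start with the groups. In `COC(=O)C[N+:7](=[CH2:8])[O-:9]` the carbon end C8 is a bare methylene, doubly bonded to the positive nitrogen N7. N7 also holds the negative oxygen O9 and a methylene that leads on to a methoxycarbonyl group. In `COC(=O)[CH:3]=[CH2:1]` the end carbon C1 is a bare methylene as well, and its neighbour C3 carries a methoxycarbonyl group and one hydrogen.

The whole step as drawn: `COC(=O)C[N+:7](=[CH2:8])[O-:9].COC(=O)[CH:3]=[CH2:1]>>COC(=O)C[N:7]1[CH2:8][CH2:1][C@@H:3](C(=O)OC)[O:9]1`. As drawn, from left to right, this step is a 1,3-dipolar cycloaddition of a nitrone to an alkene. Two bonds form, C8-C1 and O9-C3. C8-N7 drops to a single bond, and so does C1-C3. The product holds a ring of five atoms: N7, C8, C1, C3 and O9. The transition state on this path is exo, with the carbonyl group of the ester on C3 s-cis to the C1-C3 double bond.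

The forecaster reasoned that an unhindered nitrone adding to this alkene in one concerted move should have an easy climb. It reasoned that two new sigma bonds in a five-membered ring should more than pay for the lost pi bonds, and that the reaction should be strongly exothermic.

So how high is the climb, and which number answers that? Unless the sentence names something else, read every energy as electronic energy at ωB97M-V/def2-TZVP on geometries from B3LYP-D3(BJ)/def2-SVP in the gas phase and every barrier as measured from the separated molecules. Begin with the bare electronic energy. The calculation arrives at a barrier of 6.7 kcal/mol in electronic energy above the separated molecules at ωB97M-V/def2-TZVP//B3LYP-D3(BJ)/def2-SVP in the gas phase. The blind forecast of 12.5 kcal/mol for the barrier in electronic energy above the separated molecules at ωB97M-V/def2-TZVP//B3LYP-D3(BJ)/def2-SVP in the gas phase proved 5.8 kcal/mol too high.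

Now go through the other kinds of energy, one at a time. Zero-point energy is the vibrational energy that every molecule keeps even in its lowest state. With that term in place, the step shows a barrier of 8.2 kcal/mol in electronic energy with zero-point energy above the separated molecules at ωB97M-V/def2-TZVP//B3LYP-D3(BJ)/def2-SVP in the gas phase. Next on the list comes a barrier of 7.6 kcal/mol in enthalpy above the separated molecules at ωB97M-V/def2-TZVP//B3LYP-D3(BJ)/def2-SVP in the gas phase. The barrier, counted from the separated molecules, moves by 0.9 kcal/mol when enthalpy takes the place of electronic energy at B3LYP-D3(BJ)/def2-SVP in the gas phase: the two values count as about the same.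

Then the thermal terms go in completely, and the same saddle point has a barrier of 20.7 kcal/mol in free energy (harmonic, 1 atm) above the separated molecules at ωB97M-V/def2-TZVP//B3LYP-D3(BJ)/def2-SVP in the gas phase. The barrier, counted from the separated molecules, rises by 14.0 kcal/mol when free energy (harmonic, 1 atm) takes the place of electronic energy at B3LYP-D3(BJ)/def2-SVP in the gas phase. A different treatment of the vibrations gives a barrier of 21.9 kcal/mol in free energy (low modes after Grimme, 1 atm) above the separated molecules at ωB97M-V/def2-TZVP//B3LYP-D3(BJ)/def2-SVP in the gas phase.

The standard state is the remaining thing to vary on my list. The harmonic treatment then comes to a barrier of 18.8 kcal/mol in free energy (harmonic, 1 M) above the separated molecules at ωB97M-V/def2-TZVP//B3LYP-D3(BJ)/def2-SVP in the gas phase. The low-mode treatment arrives at a barrier of 20.0 kcal/mol in free energy (low modes after Grimme, 1 M) above the separated molecules at ωB97M-V/def2-TZVP//B3LYP-D3(BJ)/def2-SVP in the gas phase.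

Where does the step lead? The step ends in a reaction energy that comes to -28.7 kcal/mol in electronic energy between the minima at the two ends of the path at ωB97M-V/def2-TZVP//B3LYP-D3(BJ)/def2-SVP in the gas phase. The geometry method gives a reaction energy that comes to -22.3 kcal/mol in electronic energy between the minima at the two ends of the path at B3LYP-D3(BJ)/def2-SVP in the gas phase. The step also has a reaction energy that comes to -35.5 kcal/mol in electronic energy between the separate, relaxed molecules of the two sides at ωB97M-V/def2-TZVP//B3LYP-D3(BJ)/def2-SVP in the gas phase. The blind forecast of -34.0 kcal/mol for the reaction energy in electronic energy between the separate, relaxed molecules of the two sides at ωB97M-V/def2-TZVP//B3LYP-D3(BJ)/def2-SVP in the gas phase proved 1.5 kcal/mol too high, which counts as a hit.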